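The forecaster saw the two drawn structures, the bonds that change, the level and the medium; it saw no geometry of the saddle point and no energy. The reactant is `C=C(C)[C:5]1=[CH:2][CH:4]=[CH:9]C[CH2:6]1` and the product is `C=C(C)[C:5]1=[CH:6]C[CH2:9][CH:4]=[CH:2]1`. Both hold a six-membered carbon ring with two double bonds and an isopropenyl group on C5. In the reactant H6 is bonded to C6, the saturated neighbour of C5, and the ring diene spans C5, C2, C4 and C9. As drawn, H6-C6 breaks and H6-C9 forms. C6-C5 rises to a double bond and C5-C2 drops to a single bond. C2-C4 rises to a double bond and C4-C9 drops to a single bond.

The forecaster pictured a hydrogen shift from one terminus of the diene system to the other, in a cyclic array of six electrons. It reasoned that the isopropenyl group would be conjugated with the ring diene on both sides of the arrow, so the two ends should lie close in energy. The forecaster inferred that the hydrogen should then sit about midway between its two carbons, with both partial bonds stretched by like amounts. It thought the breaking bond might be the slightly shorter of the two, since it judged the conjugation through the isopropenyl group to be marginally better in the reactant arrangement, but this inference was mistaken: by Hammond's postulate a more stable reactant points to a later saddle point and a longer breaking bond. On the barrier, the forecaster argued that the ring would have to distort considerably to deliver the hydrogen, and that the ring would also help somewhat by pre-organising the termini. It assumed a small entropy cost for a tight intramolecular saddle point, so the free-energy barrier was expected to stay close to the electronic one.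

The geometry comes first. At the start of the path the optimised structure has an H6-C6 distance of 1.11 Å at the reactant end of the path. The saddle point, which has a single imaginary frequency of 1560i cm-1, shows an H6-C6 distance of 1.52 Å at the transition state. For this breaking bond, the forecast of 1.45 Å for H6-C6 was 0.07 Å too short, which counts as a hit. The new contact of the hydrogen appears there as an H6-C9 distance of 1.50 Å. The forecast of 1.47 Å for H6-C9 was 0.03 Å too short, which counts as a hit.

How far have the two bonds to hydrogen come at that point? For what comes next, charges are IAO charges and bond orders are Wiberg bond orders in the IAO basis, at B3LYP-D3(BJ)/def2-SVP. By this count, H6-C6 stands at 54% of its change in bond order at the transition state, and H6-C9 stands at 48% of its change in bond order. On average the two forming and breaking bonds stand at 51% of their change in bond order. The carbon skeleton at the same point has C6-C5 with a bond order of 1.35 and C5-C2 with a bond order of 1.37. As to where the saddle point lies on the path, the blind forecast that the transition state would be central holds: the transition state is central.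

The energies remain, and their convention is this: what follows is free energy (harmonic, 1 atm) at ωB97M-V/def2-TZVP on geometries from B3LYP-D3(BJ)/def2-SVP in the gas phase wherever nothing else is named, with each barrier counted from the minimum at the reactant end of the path. Between the two minima the calculation finds a reaction energy of 2.0 kcal/mol in free energy (harmonic, 1 atm) between the minima at the two ends of the path at ωB97M-V/def2-TZVP//B3LYP-D3(BJ)/def2-SVP in the gas phase. The climb to the saddle point is a barrier in free energy (harmonic, 1 atm) above the minimum at the reactant end of the path at ωB97M-V/def2-TZVP//B3LYP-D3(BJ)/def2-SVP in the gas phase that comes to 42.7 kcal/mol. Against that number, the blind forecast of 37.0 kcal/mol for the barrier in free energy (harmonic, 1 atm) above the minimum at the reactant end of the path at ωB97M-V/def2-TZVP//B3LYP-D3(BJ)/def2-SVP in the gas phase was 5.7 kcal/mol too low.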